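I start with what is drawn. In `C[C:7](Cl)=[C:6]=O` C7 carries a methyl group and a chlorine. C7 is double-bonded to C6, and C6 carries a terminal oxygen. In `CC(C)[CH:4]=[O:1]` C4 carries an isopropyl group and a hydrogen, and C4 is double-bonded to O1. Now the product. It is `CC(C)[C@@H:4]1[O:1][C:6](=O)[C@:7]1(C)Cl`, and its ring has four atoms: C4, C7, C6 and O1. The methyl group and the chlorine stay on C7. The isopropyl group stays on C4. C6 keeps its oxygen as a carbonyl group. So two bonds form. C7-C4 is a new bond, and C6-O1 is a new bond. C7-C6 drops to a single bond, and C4-O1 drops to a single bond. All four belong to the same step.

What should the structures lead me to expect? The forecaster reasoned that C6 would be strongly electrophilic. It reasoned that O1 would be the most nucleophilic site. The contact of O1 with C6 should push electron density onto C7. C7 should then take on enolate-like nucleophilic character and close onto C4. The forecaster expected C6-O1 to form before C7-C4. The forecaster reasoned that the chlorine and the methyl group would help to stabilise the charge on C7, but it was probably mistaken about the methyl group, which is a weak electron donor. It expected a path with one transition state and two stages. A zwitterion-like region should come after the transition state, and C7-C4 should close only at the end of it. The forecaster judged the transition state central because both reacting centres would have rehybridized appreciably. The forecaster guessed a value for the barrier above the complex as well.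

Now I walk the path from the reactant end to the product end. I fix my terms before any energy. Unless something else is named, an energy here is an electronic energy at B3LYP-D3(BJ)/def2-SVP in the gas phase, and a barrier is counted from the complex of the two partners. The bond orders are of Wiberg's kind, in the IAO basis.

My opening question is the height of the climb. The calculation gives a barrier of 22.8 kcal/mol in electronic energy above the complex of the two partners at B3LYP-D3(BJ)/def2-SVP in the gas phase. The second figure for the same climb is a barrier of 24.4 kcal/mol in electronic energy above the complex of the two partners at ωB97M-V/def2-TZVP//B3LYP-D3(BJ)/def2-SVP in the gas phase. On the height, the blind forecast of 20.0 kcal/mol for the barrier in electronic energy above the complex of the two partners at B3LYP-D3(BJ)/def2-SVP in the gas phase lies 2.8 kcal/mol under the calculated value.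

Now I ask where the top lies. The transition state lies at 24% of the stretch of the path in which the bonds change. The blind forecast that the transition state would be central does not hold: judged by how far the bond changes have come, the transition state is early.

Next I look at the atoms in that region. The two contacts to read are C7-C4 and C6-O1. At 25% of the stretch of the path in which the bonds change the electronic energy at B3LYP-D3(BJ)/def2-SVP in the gas phase is 22.8 kcal/mol above the complex of the two partners, with C7-C4 at 2.27 Å (bond order 0.29), C6-O1 at 1.88 Å (0.36).

Do these two bonds change together or one after the other? I take each bond in turn. C6-O1 reaches half of its change at 32% of the stretch of the path in which the bonds change. C7-C4 reaches half of its change at 35% of that stretch. The blind forecast that C6-O1 would change before C7-C4 along the path stays open: the calculation does not settle it.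

I go on to the end of the path, where the four-membered ring stands closed. At 100% of the stretch of the path in which the bonds change the electronic energy at B3LYP-D3(BJ)/def2-SVP in the gas phase is 19.0 kcal/mol below the complex of the two partners, with C7-C4 at 1.59 Å (bond order 0.92), C6-O1 at 1.38 Å (0.99).

One question is left: what shape does the path have from end to end? The blind forecast that the path would run in two stages does not hold: the path runs in one stage.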